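`C/[CH:9]=[S+:5]/[O-:3].O=C(C1CC1)[CH:2]=[CH2:7]`

Let us put both reactions on the board and begin with what they share. In each, `C/[CH:9]=[S+:5]/[O-:3]` adds across a terminal carbon-carbon double bond that sits next to a ketone carbonyl. In each, two bonds form: C9-C7, from the carbon carrying the methyl group to the methylene end C7, and O3-C2, from the oxygen to the carbon attached to the carbonyl. C9-S5 drops to a single bond, C7-C2 drops to a single bond, and the atoms C9, S5, O3, C2 and C7 close into a ring of five.

What we change sits beyond the carbonyl. One ketone, `[CH2:7]=[CH:2]C(=O)C1CC1`, carries a cyclopropyl group on its carbonyl carbon; the other, `[CH2:7]=[CH:2]C(=O)C(C)C`, carries an isopropyl group there. That carbonyl carbon is bonded to C2, and it gains no bond and loses none. The changed group therefore stands off the reacting atoms altogether, one atom removed from C2.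

We have some questions, then. Does a change out there reach the barrier at all? If it does, what happens at O3-C2, the bond forming at the carbon beside the carbonyl, and what happens at C9-C7, at the other end of the double bond? And does the energy of the whole step respond?

Energies are given in electronic energy at ωB97M-V/def2-TZVP//B3LYP-D3(BJ)/def2-SVP in the gas phase, unless something else is named, and a barrier is counted from the separated molecules. We take the barrier now. In the calculation, from the isopropyl member to the cyclopropyl member the barrier in electronic energy above the separated molecules at ωB97M-V/def2-TZVP//B3LYP-D3(BJ)/def2-SVP in the gas phase goes up by 2.0 kcal/mol, from 13.7 kcal/mol to 15.7 kcal/mol.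

Now we look at each transition state in turn. By bond order is meant the Wiberg bond order in the IAO basis, at B3LYP-D3(BJ)/def2-SVP. Our attention goes to O3-C2, the new bond at the atom beside the carbonyl, and we weigh it against C9-C7. How do the two stand in the cyclopropyl member? In the optimised structure, at the transition state of the cyclopropyl member, O3-C2 is less advanced than C9-C7. And in the other member? Here, C9-C7 is further along than O3-C2 at the transition state of the isopropyl member.

Where on the path do these structures lie? We find that the transition state is early in both members. Setting the members side by side, bond by bond, the two members are about the same in the mean share of their change in bond order that the two forming bonds have made, the share of its change in bond order that C9-C7 has made, the share of its change in bond order that O3-C2 has made and the synchronicity, all at the transition state.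

Where does the step end, once the ring has closed? For the two products, the reaction energy in electronic energy between the separate, relaxed molecules of the two sides at ωB97M-V/def2-TZVP//B3LYP-D3(BJ)/def2-SVP in the gas phase for the isopropyl member, -36.6 kcal/mol, and that for the cyclopropyl member, -36.5 kcal/mol, are about the same.

The geometry calculation has a barrier of its own, and for it the barrier in electronic energy above the separated molecules at B3LYP-D3(BJ)/def2-SVP in the gas phase for the cyclopropyl member, 4.2 kcal/mol, is higher than that for the isopropyl member, 2.1 kcal/mol.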